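What does the exchange of one halogen on a diene do to the barrier of its ring closure with an aldehyde? In the fluoro member, the diene `C=CC(=C)F` meets the aldehyde `O=CCc1ccc(F)cc1`, and the labelled reaction runs `F[C:7]([CH:5]=[CH2:9])=[CH2:3].Fc1ccc(C[CH:1]=[O:2])cc1>>Fc1ccc(C[C@@H:1]2[CH2:9][CH:5]=[C:7](F)[CH2:3][O:2]2)cc1`. The chloro member differs in that one group: its diene is `C=CC(=C)Cl`, and its reaction runs `Cl[C:7]([CH:5]=[CH2:9])=[CH2:3].Fc1ccc(C[CH:1]=[O:2])cc1>>Fc1ccc(C[C@@H:1]2[CH2:9][CH:5]=[C:7](Cl)[CH2:3][O:2]2)cc1`. Reading the labels, C9 of the diene joins C1 of the aldehyde, C3 joins O2, and a six-membered ring closes with two new bonds. C1-O2 drops to a single bond, C9-C5 drops to a single bond, C7-C3 drops to a single bond, and C5-C7 rises to a double bond. The halogen sits on C7. That atom forms neither of the new bonds and keeps its halogen in the product, yet it is bonded to C3, one end of the new C3-O2 bond, and it stands two bonds from C9, the diene end of the new C9-C1 bond. How high is the barrier with each halogen? Does the exchange show at C3-O2, next to the group, at C9-C1, or at both? Does the charge on C3 differ between the members, and where does the step end?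

For the energies, unless something else is named, barriers are counted from the separated molecules and given in electronic energy, in the gas phase, at ωB97M-V/def2-TZVP//B3LYP-D3(BJ)/def2-SVP. From the chloro member to the fluoro member the barrier in electronic energy above the separated molecules at ωB97M-V/def2-TZVP//B3LYP-D3(BJ)/def2-SVP in the gas phase goes up by 1.9 kcal/mol, from 26.3 kcal/mol to 28.2 kcal/mol. Then come the transition states. In each member the reacting atoms form a ring of six atoms, and the shape is exo. By bond order is meant the Wiberg bond order in the IAO basis, by charge the IAO charge, at B3LYP-D3(BJ)/def2-SVP. The bond to inspect next is C3-O2, whose carbon is bonded to C7. The two members are about the same in the C3-O2 distance, the charge on C9, the charge on C1 and the charge on O2, all at the transition state. The other new bond is C9-C1. The fluoro member has a C9-C1 distance of 2.03 Å at the transition state of the fluoro member, and the chloro member has a C9-C1 distance of 2.06 Å at the transition state of the chloro member. Along the path, the transition state is central in both members. On the atom next to the halogen-bearing carbon, the charge on C3 at the transition state of the fluoro member, -0.17 e, is more negative than that at the transition state of the chloro member, -0.13 e. The products close the comparison, each with its ring and its halogen on C7, and the reaction energy in electronic energy between the separate, relaxed molecules of the two sides at ωB97M-V/def2-TZVP//B3LYP-D3(BJ)/def2-SVP in the gas phase for the fluoro member, -26.8 kcal/mol, is higher than that for the chloro member, -29.1 kcal/mol. Finally, the barrier in electronic energy above the separated molecules at B3LYP-D3(BJ)/def2-SVP in the gas phase for the chloro member, 20.1 kcal/mol, is lower than that for the fluoro member, 21.8 kcal/mol.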